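The diene `[CH2:8]=[CH:7]/[CH:5]=[CH:4]/[N+](=O)[O-]` carries a nitro group on its terminal carbon C4, C5 and C7 carry no group, and C8 is an unsubstituted methylene end. The second partner, `[CH2:2]=[CH:6]C(=O)NC`, carries the methylamide group on C6, and its other alkene carbon, C2, is a methylene end. Each partner has one substituted reacting carbon and one bare one, and two orientations are open. In the ortho orientation C4-C6 and C8-C2 form, and the nitro and amide groups stand on neighbouring ring carbons. In the meta orientation C4-C2 and C8-C6 form, and the two groups stand with one ring carbon between them. The remaining changes are shared: C7-C5 rises to a double bond, while C8-C7, C5-C4 and C2-C6 drop to single bonds. Each orientation comes in an endo and an exo form, which gives four paths, each with a transition state in which the amide carbonyl group is s-cis to the C2-C6 double bond and the reacting atoms form a ring of six atoms. The endo ortho path leads to `CNC(=O)[C@H]1CCC=C[C@H]1[N+](=O)[O-]`, the exo ortho path to `CNC(=O)[C@H]1CCC=C[C@@H]1[N+](=O)[O-]`, the endo meta path to `CNC(=O)[C@H]1CC=C[C@@H]([N+](=O)[O-])C1` and the exo meta path to `CNC(=O)[C@@H]1CC=C[C@@H]([N+](=O)[O-])C1`.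

From the structures alone, the forecaster reasoned that the nitro group would polarize the diene strongly and that the amide group would polarize its alkene partner. It expected the pairing of the two substituted ends to give the better orbital overlap. The ortho paths should then lie below the meta paths, on the mistaken premise that the meta paths would pair the ends against their polarization; in fact it is the ortho paths that do so, by joining the electrophilic ends C8 and C2. Within each orientation the forecaster reasoned that the endo arrangement would gain a stabilizing contact between the amide carbonyl and the developing pi system. The endo form should then sit below the exo form in both orientations. The forecaster expected that the exo meta path would lie above the other three, lacking both the pairing and the contact.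

Energies are given in electronic energy at ωB97M-V/def2-TZVP//B3LYP-D3(BJ)/def2-SVP in the gas phase, unless something else is named, and a barrier is counted from the separated molecules. The blind forecast that the barriers would rise in the order the endo ortho path, the exo ortho path, the endo meta path and the exo meta path holds as far as the calculation tells them apart: in rising order of the barrier in electronic energy above the separated molecules at ωB97M-V/def2-TZVP//B3LYP-D3(BJ)/def2-SVP in the gas phase: the endo ortho path, 13.1 kcal/mol; the exo ortho path, 14.2 kcal/mol; the exo meta path, 16.3 kcal/mol, and the endo meta path, 16.6 kcal/mol, about the same.

Between the two ortho paths, the endo ortho path is favoured over the exo ortho path, of the paths computed, and the barrier in electronic energy above the separated molecules at ωB97M-V/def2-TZVP//B3LYP-D3(BJ)/def2-SVP in the gas phase of the exo ortho path lies 1.1 kcal/mol above that of the endo ortho path. With the endo form kept and the orientation switched, the barrier in electronic energy above the separated molecules at ωB97M-V/def2-TZVP//B3LYP-D3(BJ)/def2-SVP in the gas phase of the endo meta path lies 3.5 kcal/mol above that of the endo ortho path. Set against the exo meta path, the barrier in electronic energy above the separated molecules at ωB97M-V/def2-TZVP//B3LYP-D3(BJ)/def2-SVP in the gas phase of the endo ortho path lies 3.2 kcal/mol below that of the exo meta path. The series as a whole covers a range of 3.5 kcal/mol between the lowest and the highest value of the barrier in electronic energy above the separated molecules at ωB97M-V/def2-TZVP//B3LYP-D3(BJ)/def2-SVP in the gas phase in the series.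

What do the four transition states look like? Bond orders are Wiberg bond orders in the IAO basis and charges are IAO charges, at B3LYP-D3(BJ)/def2-SVP. The quantity to follow on each path is the change in bond order of the two new bonds. C8-C2 has made 44% of its change in bond order at the transition state of the endo ortho path, and C4-C6 has made 25% of its change in bond order. Next comes the exo ortho structure: C8-C2 has made 43% of its change in bond order at the transition state of the exo ortho path, and C4-C6 has made 25% of its change in bond order. On the meta paths the new bonds are C8-C6 and C4-C2. C8-C6 has made 32% of its change in bond order at the transition state of the endo meta path, and C4-C2 has made 38% of its change in bond order. For the exo meta structure, C8-C6 has made 31% of its change in bond order at the transition state of the exo meta path, and C4-C2 has made 37% of its change in bond order. The transition state is early in all four paths.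

The charges at these saddle points give a second view of the four structures. The atom to look at is the one bearing the nitro group. The ortho paths show -0.11 e on C4 at the transition state of the endo ortho path and -0.10 e on C4 at the transition state of the exo ortho path. The meta paths show -0.08 e on C4 at the transition state of the endo meta path and -0.08 e on C4 at the transition state of the exo meta path. The atom bearing the amide group comes next. Here the ortho paths show -0.16 e on C6 at the transition state of the endo ortho path and -0.17 e on C6 at the transition state of the exo ortho path. The meta paths show -0.19 e on C6 at the transition state of the endo meta path and -0.20 e on C6 at the transition state of the exo meta path.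

The remaining quantity compares the two sides of each reaction. In rising order of the reaction energy in electronic energy between the separate, relaxed molecules of the two sides at ωB97M-V/def2-TZVP//B3LYP-D3(BJ)/def2-SVP in the gas phase: the exo meta path, -49.9 kcal/mol, and the exo ortho path, -49.7 kcal/mol, about the same; the endo ortho path, -48.2 kcal/mol, and the endo meta path, -47.3 kcal/mol, about the same. Does the reaction energy go along with the barrier here?

Among the four paths, in two of the three pairs that differ in both, the lower barrier in electronic energy above the separated molecules at ωB97M-V/def2-TZVP//B3LYP-D3(BJ)/def2-SVP in the gas phase goes with the higher reaction energy between the separate, relaxed molecules of the two sides, in the other one with the lower: the two do not go one way together; in two further pairs the barrier differs though the reaction energy does not.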